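`FC(F)[C:7]#[N+:5][S-:3].C[C:8]1=[CH:4]CCCC1=O>>C[C@:8]12C(=O)CCC[C@H:4]1[C:7](C(F)F)=[N:5][S:3]2`

`C[C:7]#[N+:5][S-:3].C[C:8]1=[CH:4]CCCC1=O>>C[C:7]1=[N:5][S:3][C@:8]2(C)C(=O)CCC[C@H:4]12`

One class holds both reactions shown: taken from left to right as drawn, either one is a 1,3-dipolar cycloaddition of a nitrile sulfide to an alkene.

The difluoromethyl member and the methyl member share their alkene partner, a six-membered ring ketone with a methyl group on C8 and a double bond C4-C8, and they share the same bond changes. On the left-hand side of each stand two separate molecules: that ketone and a nitrile sulfide, a chain of C7, N5 and S3 with a triple bond C7-N5, a plus charge on N5 and a minus charge on S3. On the right-hand side of each stands one molecule with no formal charges, in which a new five-membered ring shares an edge with the six-membered ring. The right-hand side has two bonds that the left-hand side has not: C7-C4 and S3-C8. No bond is gone entirely. C4-C8 drops to a single bond, and C7-N5, triple on the left, is a double bond on the right. The one group that is changed sits on C7: a difluoromethyl group in the difluoromethyl member, a methyl group in the methyl member. It is joined through its carbon to C7 on both sides, so it stands directly on an atom whose bonds change.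

Either member's reaction energy is a difference between the separate, relaxed molecules of the two sides: right-hand side less left-hand side; the four numbers rest on the structures optimised in the gas phase; two reaction energies within 1.0 kcal/mol of each other are too close to call; otherwise the more negative one is named as the lower; the four reaction energies are electronic energies, computed at B3LYP-D3(BJ)/def2-SVP.

The reaction energies in the gas phase are -48.5 kcal/mol (the difluoromethyl member) and -38.2 kcal/mol (the methyl member); the difference comes to 10.3 kcal/mol, and the lower value belongs to the difluoromethyl member.

In a conductor-like polarizable continuum model of toluene the difluoromethyl member shows a reaction energy of -47.4 kcal/mol, the methyl member one of -36.1 kcal/mol: a difference of 11.3 kcal/mol, and the difluoromethyl member lies lower.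

The methyl member's reaction energy less the difluoromethyl member's equals the energy of an exchange on paper, in which the methyl member's reaction runs forwards and the difluoromethyl member's backwards.

The step from the gas phase to the conductor-like model of toluene changes the reaction energy of the difluoromethyl member by +1.1 kcal/mol and that of the methyl member by +2.1 kcal/mol; the difference reads +10.3 kcal/mol in the gas phase and +11.3 kcal/mol in the conductor-like model of toluene and so changes by 1.0 kcal/mol.

For this class the count runs over 1,131 pairs, which draw on 621 reactions: by size, reaction energies shift by 1.4 kcal/mol in the median and differences change by 0.4 kcal/mol; eight in ten differences change by no more than 0.8 kcal/mol; of 879 pairs with a lower member in the gas phase, that member is still the lower in the conductor-like model of toluene in 854, the other one in 1, and the call is too close in 24; that count includes this pair.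

If the pair is a new one of this class, carry the difference in the gas phase over unchanged; eight times out of ten the difference in the conductor-like model of toluene lies within 0.8 kcal/mol of that; the ranking is kept in 854 of 879 ranked pairs; single reaction energies are shifted at least twice as much, 1.4 kcal/mol against 0.4 kcal/mol in the median; the 0.8 kcal/mol reflects how the differences scatter, not how accurate the continuum model is.

The rule, applied to this pair, misses by 1.0 kcal/mol, outside the 0.8 kcal/mol allowed; in the gas phase as in the conductor-like model of toluene, the lower reaction energy belongs to the difluoromethyl member.

How often such an estimate holds was counted on some computed cases of the class; for further cases it may hold less often.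

With the geometries unchanged, a better level, ωB97M-V/def2-TZVP, gives gas-phase reaction energies of -56.6 kcal/mol for the difluoromethyl member and -45.6 kcal/mol for the methyl member.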